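Take the reactant end of the path, with every bond still as drawn on the left of this reaction: `C[B:8](C)[CH2:4][C:6](C(F)(F)F)=[O:1]>>C[B:8](C)[O:1][C:6](C(F)(F)F)=[CH2:4]`. As drawn, from left to right, this step is a 1,3-shift of boron from carbon to oxygen in an alpha-boryl ketone. On the left, boron B8 carries two methyl groups and the methylene carbon C4, so it has three carbons on it and no oxygen. C4 is bonded to the carbonyl carbon C6, C6 carries the trifluoromethyl group, and O1 is double-bonded to C6. B8 and O1 sit in the same chain, three bonds apart, with no bond between them. On the right, B8 has two carbons and one oxygen on it. Both methyl groups stay on B8, the trifluoromethyl group stays on C6, and the two sides hold the same atoms.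

Reading across, B8-O1 forms and B8-C4 breaks. C4-C6 rises to a double bond and C6-O1 drops to a single bond. The carbonyl on the left has thus given way to a carbon-carbon double bond whose C6 carries the oxygen, and that oxygen now holds the boron.

Someone who makes molecules wants three things from a calculation on this step: how high it is, where the transition state lies, and how the atoms stand along the way. For the figures that come, energies are given in electronic energy at B3LYP-D3(BJ)/def2-SVP in the gas phase, unless something else is named, and a barrier is counted from the minimum at the reactant end of the path. For the bonds, the charges are IAO charges and the bond orders are of Wiberg's kind, in the IAO basis.

How high is the climb from this reactant? The calculation finds a barrier of 16.5 kcal/mol in electronic energy above the minimum at the reactant end of the path at B3LYP-D3(BJ)/def2-SVP in the gas phase. Beside it stands a barrier of 15.1 kcal/mol in electronic energy above the minimum at the reactant end of the path at ωB97M-V/def2-TZVP//B3LYP-D3(BJ)/def2-SVP in the gas phase.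

Where does the transition state lie? The transition state comes at 34% of the stretch of the path in which the bonds change. And how far have the bond changes come at that transition state? Judged by how far the bond changes have come at the transition state, 46% on average (under 40% early, over 60% late), the transition state is central; the per cent of the stretch says where it lies on the way, which is another measure. The path runs in one stage.

The atom to watch along the path is B8, and the two bonds to read are B8-O1 and B8-C4. 49% into the stretch of the path in which the bonds change, the electronic energy at B3LYP-D3(BJ)/def2-SVP in the gas phase stands at 7.4 kcal/mol above the minimum at the reactant end of the path; B8-O1 is 1.49 Å long (bond order 0.84), B8-C4 is 2.18 Å long (0.20). Stay with B8-O1 and B8-C4 for the next look. 99% into that stretch the energy stands at -9.9 kcal/mol; B8-O1 is 1.40 Å long (bond order 1.04), B8-C4 is 2.91 Å long (0.02).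

One caution: the point at 99% of that stretch is not the path's end: its energy stands 9.7 kcal/mol above the minimum at the product end of the path. The step has a reaction energy in electronic energy between the minima at the two ends of the path at B3LYP-D3(BJ)/def2-SVP in the gas phase that comes to -19.6 kcal/mol.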